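`N#Cc1ccc([C:5]2=[C:2](F)[C:10](=[O:8])[C:6](=[O:7])[O:4]2)cc1`

Let us start with what hangs on the ring. The ring has five atoms: O4, C5, C2, C10 and C6. C5 bears an aryl ring with a para cyano group, and C2 bears a fluorine. C10 and C6 are neighbouring carbonyl carbons, with O8 on C10 and O7 on C6, and O4 links C6 back to C5. Here is the change as we draw it: `N#Cc1ccc([C:5]2=[C:2](F)[C:10](=[O:8])[C:6](=[O:7])[O:4]2)cc1>>N#Cc1ccc([C:5]([C:2](F)=[C:10]=[O:8])=[O:4])cc1.[C-:6]#[O+:7]`. As drawn, from left to right, this step is a loss of carbon monoxide from a furan-2,3-dione to an alpha-oxoketene.

Reading the two sides, O4-C6 breaks and C6-C10 breaks, so C6 leaves with O7. In the open chain, O4-C5 rises to a double bond, C2-C5 drops to a single bond and C10-C2 rises to a double bond, while in the departing carbon monoxide C6-O7 rises to a triple bond.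

What would we say from the structures alone? The forecaster argued that repulsion between the two adjacent carbonyls should push toward fragmentation. The forecaster reasoned that breaking a carbon-carbon bond and a carbon-oxygen bond should be costly. The forecaster expected that cost to be repaid only by the carbon-oxygen triple bond and a conjugated ketene. The forecaster mistakenly thought the fluorine on C2 should stabilize the developing ketene, though a directly attached fluorine is known to destabilize a ketene. The forecaster reasoned that the aryl ring should conjugate with the forming ketone at C5. It still expected a reaction that costs energy, since it assumed that bare electronic energies give the fragments no extra credit.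

Now we need a number. The setting, unless another is named: electronic energy, ωB97M-V/def2-TZVP//B3LYP-D3(BJ)/def2-SVP, the gas phase, with a barrier measured from the reactant at its lowest located minimum. For the saddle point of this fragmentation, the calculation gives a barrier of 32.5 kcal/mol at ωB97M-V/def2-TZVP//B3LYP-D3(BJ)/def2-SVP in the gas phase, in electronic energy, above the reactant at its lowest located minimum. On the height of that saddle point, the blind forecast of 33.0 kcal/mol for the barrier in electronic energy above the reactant at its lowest located minimum at ωB97M-V/def2-TZVP//B3LYP-D3(BJ)/def2-SVP in the gas phase came out 0.5 kcal/mol too high, which counts as a hit.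

Now we walk through the kinds of energy, one at a time, for this same saddle point. Zero-point energy comes in with a barrier of 29.4 kcal/mol at ωB97M-V/def2-TZVP//B3LYP-D3(BJ)/def2-SVP in the gas phase, in electronic energy with zero-point energy, above the reactant at its lowest located minimum. Enthalpy brings us to a barrier of 30.2 kcal/mol at ωB97M-V/def2-TZVP//B3LYP-D3(BJ)/def2-SVP in the gas phase, in enthalpy, above the reactant at its lowest located minimum. On the free-energy line we write a barrier of 27.8 kcal/mol at ωB97M-V/def2-TZVP//B3LYP-D3(BJ)/def2-SVP in the gas phase, in free energy (harmonic, 1 atm), above the reactant at its lowest located minimum. The treatment of the low modes leaves us with a barrier of 28.3 kcal/mol at ωB97M-V/def2-TZVP//B3LYP-D3(BJ)/def2-SVP in the gas phase, in free energy (low modes after Grimme, 1 atm), above the reactant at its lowest located minimum. The standard state of a free energy says at which pressure or concentration each species is counted, and for dissolved species that is by convention a fixed molar concentration. Counted that way, the saddle point has a barrier of 27.8 kcal/mol at ωB97M-V/def2-TZVP//B3LYP-D3(BJ)/def2-SVP in the gas phase, in free energy (harmonic, 1 M), above the reactant at its lowest located minimum. With the low modes treated as before, we note a barrier of 28.3 kcal/mol at ωB97M-V/def2-TZVP//B3LYP-D3(BJ)/def2-SVP in the gas phase, in free energy (low modes after Grimme, 1 M), above the reactant at its lowest located minimum.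

Next we keep the geometries and change the method alone. One set of structures, the saddle point and the minima on both sides as optimised at B3LYP-D3(BJ)/def2-SVP, gives a barrier in electronic energy above the reactant at its lowest located minimum in the gas phase of 35.1 kcal/mol at B3LYP-D3(BJ)/def2-SVP, 33.8 kcal/mol at B3LYP/6-31G(d), 31.2 kcal/mol at B3LYP-D3(BJ)/def2-TZVP and 32.5 kcal/mol at ωB97M-V/def2-TZVP. Against the geometry's own level, going from B3LYP-D3(BJ)/def2-SVP to B3LYP/6-31G(d)//B3LYP-D3(BJ)/def2-SVP, in electronic energy in the gas phase, lowers the barrier, counted from the reactant at its lowest located minimum, by 1.3 kcal/mol. In the same comparison, going from B3LYP-D3(BJ)/def2-SVP to B3LYP-D3(BJ)/def2-TZVP//B3LYP-D3(BJ)/def2-SVP, in electronic energy in the gas phase, lowers the barrier, counted from the reactant at its lowest located minimum, by 3.9 kcal/mol.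

Where does the step lead? The step carries a 20.6 kcal/mol reaction energy at ωB97M-V/def2-TZVP//B3LYP-D3(BJ)/def2-SVP in the gas phase, in electronic energy, between the minima at the two ends of the path. It also carries a 27.5 kcal/mol reaction energy at B3LYP-D3(BJ)/def2-SVP in the gas phase, in electronic energy, between the minima at the two ends of the path. The calculation adds a 22.7 kcal/mol reaction energy at ωB97M-V/def2-TZVP//B3LYP-D3(BJ)/def2-SVP in the gas phase, in electronic energy, between the separate, relaxed molecules of the two sides. The blind forecast of 7.0 kcal/mol for the reaction energy in electronic energy between the separate, relaxed molecules of the two sides at ωB97M-V/def2-TZVP//B3LYP-D3(BJ)/def2-SVP in the gas phase came out 15.7 kcal/mol too low.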